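`C[C:4](N)([OH:2])[CH2:9][C:5](O)=[O:8]`

O8-H2 has to be made, and O2-H2 and C4-C9 have to be broken, in `C[C:4](N)([OH:2])[CH2:9][C:5](O)=[O:8]>>C[C:4](N)=[O:2].O[C:5]([OH:8])=[CH2:9]`.

A hydrogen-oxygen bond forms, a carbon-carbon bond breaks, a hydrogen-oxygen bond breaks, a carbon-carbon single bond becomes a double bond, a carbon-oxygen single bond becomes a double bond and a carbon-oxygen double bond becomes a single bond: this step and the other members of its class, steps that start from one molecule, taken from two public data sets and computed anew, share this pattern of bonds.

The class takes in which changing bonds share an atom and leaves out all else in a structure; in size the members go up to 10 non-hydrogen atoms.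

What does the reactant carry at these atoms? `C[C:4](N)([OH:2])[CH2:9][C:5](=[O:8])O` is one molecule, drawn as an open chain, and it is a carboxylic acid. C4 bears a methyl group, an amino group, the hydroxyl oxygen O2 with its hydrogen H2, and the methylene carbon C9. C9 links C4 to C5, the carbon of the acid group. C5 bears a hydroxyl group and the carbonyl oxygen O8.

Where does the hydrogen end up? H2 stands on O2 in the reactant, and O8 is the carbonyl oxygen that receives it. At the saddle point the reacting atoms H2, O2, C4, C9, C5 and O8 form a ring of six atoms.

What comes out of the step? C4-C9 breaks, and one molecule becomes two. C4-O2 rises to a double bond in `C[C:4](N)=[O:2]`, an amide, where C4 now bears the methyl group, the amino group and O2. C9-C5 rises to a double bond and C5-O8 drops to a single bond in `[CH2:9]=[C:5](O)[OH:8]`, the enol form of a carboxylic acid. There C9 is a terminal methylene carbon, and C5 bears two hydroxyl groups, one of them made up of O8 and H2.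

One level throughout, B3LYP-D3(BJ)/def2-SVP, geometries and harmonic frequencies included; 298.15 K, an ideal gas at 1 atm; in this class one molecule passes through the saddle point; each barrier is taken from the minimum at the reactant end of the path.

From electronic to Gibbs free energy a barrier adds three changes: zero-point energy, thermal enthalpy, and entropy times minus the temperature.

In electronic energy the barrier is 25.8 kcal/mol, in free energy 22.4 kcal/mol: this step's correction comes to -3.4 kcal/mol.

Counted over 31 of the class's steps, the correction has a median of -3.6 kcal/mol; the middle four fifths reach from -4.3 kcal/mol to -1.4 kcal/mol; the step told here lies inside that range.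

An estimate for a further step of the class: its electronic barrier with 3.6 kcal/mol taken off, give or take 2.2 kcal/mol; at least four counted steps in five bear that out.

Tried on this step: 25.8 kcal/mol with 3.6 kcal/mol taken off comes to 22.2 kcal/mol; the calculation gives 22.4 kcal/mol: 0.2 kcal/mol off, inside the margin.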